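The discussion opens at the reactant end of the path, with the nitrile imine `CC(C)=C(C)[N-][N+]#Cc1ccc(F)cc1` and its bonds as drawn. The reaction under discussion is `C/[C:8]([CH3:1])=[C:4](\C)[N-:5][N+:3]#[C:2]c1ccc(F)cc1>>C[C:8](=[CH2:1])/[C:4](C)=[N:5]\[N:3]=[CH:2]\c1ccc(F)cc1`.

The step drawn here, read from left to right, is a [1,6] shift of hydrogen from a methyl group, cis to the dipole on the far carbon of the vinyl group, to the nitrile carbon of an N-vinyl nitrile imine, giving an azine. This shift is one of two rival steps of this nitrile imine, and this calculation does not show it to beat the other, ring closure to a 4H-pyrazole.

The labels make the drawing easy to read. C2 carries the fluorophenyl ring and is joined by a triple bond to N3, which bears the formal positive charge. N5 bears the formal negative charge and is bound to N3 on one side and to C4 on the other. C4 carries a methyl group and is joined by a double bond to C8. C8 carries a methyl group of its own and also the methyl carbon C1, which holds H1. A chain of C1, C8, C4, N5, N3 and C2 therefore links the carbon that gives up H1 to the carbon that receives it.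

Two bonds are marked in the drawing: H1-C2 forms and H1-C1 breaks. The rest of the chain is redrawn around them. C1-C8 rises to a double bond, C8-C4 drops to a single bond and C4-N5 rises to a double bond. N3-C2 is drawn triple on the left and double on the right. Both formal charges are absent from the right-hand structure, where C1 is a methylene end on C8 and the former H1 stands on C2.

That much comes from the structures alone. Heights and positions along the path have to come from the calculation. The setting, unless another is named: electronic energy, B3LYP-D3(BJ)/def2-SVP, the gas phase, with a barrier measured from the minimum at the reactant end of the path. Charges are IAO charges and bond orders are Wiberg bond orders in the IAO basis.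

The atoms to watch on the path are H1, C1 and C2. At 26% of the stretch of the path in which the bonds change, the electronic energy at B3LYP-D3(BJ)/def2-SVP in the gas phase is 13.5 kcal/mol above the minimum at the reactant end of the path, with H1-C2 at 1.76 Å (bond order 0.12), H1-C1 at 1.13 Å (0.82).

Where does the transition state lie? The transition state is reached at 50% of the stretch of the path in which the bonds change.

How high is the barrier? The calculation gives a barrier that comes to 18.6 kcal/mol above the minimum at the reactant end of the path, in electronic energy at B3LYP-D3(BJ)/def2-SVP in the gas phase. Beside it stands a barrier that comes to 21.7 kcal/mol above the minimum at the reactant end of the path, in electronic energy at ωB97M-V/def2-TZVP//B3LYP-D3(BJ)/def2-SVP in the gas phase.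

How does the transition state rank on the way between the two ends of the path? Early or late is judged here by the bond orders: on average the two forming and breaking bonds have come 44% of their way at the transition state (early under 40%, late over 60%), which makes it central; the place on the way, in per cent of the stretch, is a second measure. The path has a single stage.

On the far side of the saddle point, the bond to look at is H1-C2, with H1-C1 next to it. At 95% of the stretch of the path in which the bonds change, the electronic energy at B3LYP-D3(BJ)/def2-SVP in the gas phase is 2.4 kcal/mol above the minimum at the reactant end of the path, with H1-C2 at 1.10 Å (bond order 0.87), H1-C1 at 2.00 Å (0.04).

At 95% of that stretch the path is not yet at its end: the energy there lies 27.7 kcal/mol above the minimum at the product end of the path. Overall, the step carries a -25.3 kcal/mol reaction energy between the minima at the two ends of the path, in electronic energy at B3LYP-D3(BJ)/def2-SVP in the gas phase.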